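Which bonds have to be made and broken in `O=[C:3]=[CH:9]/[CH:8]=[CH:1]\[CH:6]=[CH:2]/OC(F)(F)F>>O=[C:3]1[CH:9]=[CH:8][CH:1]=[CH:6][C@@H:2]1OC(F)(F)F`?

As drawn, from left to right, this step is a six-electron ring closure of a dienylketene to a cyclohexa-2,4-dienone.

Take the labels one at a time. The new bond is C3-C2, joining the two ends of the open chain, and no bond breaks. Along the chain, C3-C9 drops to a single bond, C9-C8 rises to a double bond, C8-C1 drops to a single bond, C1-C6 rises to a double bond, and C6-C2 drops to a single bond.

Now look at each molecule. The reactant is an open chain with a ketene at one end: C3 is doubly bonded to oxygen and to C9, and it carries no hydrogen. C9, C8, C1, C6 and C2 each carry one hydrogen. As drawn, C9 and C6 stand cis across the double bond between C8 and C1. C2, at the other end of the chain, carries the oxygen of the trifluoromethoxy group.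

The product is a six-membered ring of C3, C9, C8, C1, C6 and C2, a ketone with its carbonyl carbon at C3. C2 now has four different partners: hydrogen, the trifluoromethoxy oxygen, C3 and C6. It is a stereocentre, drawn as one configuration.

Only the level of the energy changes: the geometries are those of B3LYP-D3(BJ)/def2-SVP; electronic energies in the gas phase are used throughout; reaction energies are differences between the minima at the two ends of the path.

This step's reaction energy is -21.2 kcal/mol at B3LYP-D3(BJ)/def2-SVP and -19.0 kcal/mol at B3LYP-D3(BJ)/def2-TZVP; the shift is +2.2 kcal/mol.

Over 67 counted steps of this class, the shift has a median of +2.7 kcal/mol, eight of ten from +2.2 kcal/mol to +3.1 kcal/mol; among those counted, this step lies at the lower end of that span.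

As to a further step of the class, add 2.7 kcal/mol to the value at B3LYP-D3(BJ)/def2-SVP, and the result estimates its reaction energy at B3LYP-D3(BJ)/def2-TZVP, with a margin of 0.5 kcal/mol, as far as that span reaches from the median; that margin is on the change of level alone.

On this step: -21.2 kcal/mol plus 2.7 kcal/mol gives -18.5 kcal/mol; at B3LYP-D3(BJ)/def2-TZVP the calculation gives -19.0 kcal/mol; the difference, 0.5 kcal/mol, is inside the margin.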